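`[H]/[N:3]=[CH:7]\[C:4](=[O:2])[NH2:8]`

Two bonds carry this rearrangement, and both need naming at the outset: N8-N3 forms and C4-N8 breaks. The reactant is `[H]/[N:3]=[CH:7]\[C:4](=[O:2])[NH2:8]`, in which the amino nitrogen N8 sits on the carbonyl carbon C4, C4 is joined to C7, and C7 bears the imine nitrogen N3. The product is `[O:2]=[C:4]=[CH:7][NH:3][NH2:8]`, in which N8 has left C4 and is attached to N3. As drawn, C4-C7 rises to a double bond and C7-N3 drops to a single bond, while O2 stays doubly bonded to C4 in both drawings. The atoms N8, C4, C7 and N3 make up the ring of four at the transition state, and O2 stands outside it.

What has to be known? Where along the path does the transition state lie? How high is it? Which of the two bonds at N8 has come further there? Do the bonds change in one go or in separate episodes? And where do the atoms stand at the product end?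

None of these can be answered until the terms are fixed. On the bonds, by bond order is meant the Wiberg bond order in the IAO basis. On the energies, unless something else is named, an energy here is an electronic energy at B3LYP-D3(BJ)/def2-SVP in the gas phase, and a barrier is counted from the minimum at the reactant end of the path.

The place to look is the top of the path, where N8 is held between its old partner C4 and its new partner N3. What are the two distances there, and what does each bond still amount to? The calculation finds that 47% into the stretch of the path in which the bonds change, the electronic energy at B3LYP-D3(BJ)/def2-SVP in the gas phase stands at 87.0 kcal/mol above the minimum at the reactant end of the path; N8-N3 is 1.80 Å long (bond order 0.68), C4-N8 is 1.61 Å long (0.76). On the matter of location, the transition state comes at 47% of the stretch of the path in which the bonds change, and judged by how far the bond changes have come, the transition state is central.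

A sceptic then asks whether one level of theory is enough for a height of this kind. The path's own top corresponds to a barrier of 87.0 kcal/mol in electronic energy above the minimum at the reactant end of the path at B3LYP-D3(BJ)/def2-SVP in the gas phase. A single-point energy on the same geometry yields a barrier of 89.2 kcal/mol in electronic energy above the minimum at the reactant end of the path at ωB97M-V/def2-TZVP//B3LYP-D3(BJ)/def2-SVP in the gas phase.

Next comes the question of the two bonds at N8. For the saddle point itself, at the transition state, N8-N3 is further along than C4-N8. Each bond also has a midpoint of its own change on the path: N8-N3 reaches half of its change at 42% of the stretch of the path in which the bonds change, and C4-N8 reaches half of its change at 57% of that stretch. As to the number of episodes, along the path the bonds change in one stage.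

What remains is the product end. The things to check there are whether N8 still keeps any hold on C4, what the link to N3 has become, and where the energy stands relative to the starting minimum. In the computed path, 99% into the stretch of the path in which the bonds change, the electronic energy at B3LYP-D3(BJ)/def2-SVP in the gas phase stands at 57.5 kcal/mol above the minimum at the reactant end of the path; N8-N3 is 1.45 Å long (bond order 1.01), C4-N8 is 2.26 Å long (0.12).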